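Let us put the step on the board and look at it for a while: `C[Si](C)(C)Oc1cc[n:3][c:8]([N:1]=[N+:9]=[N-:7])c1>>C[Si](C)(C)Oc1cc[n:3]2[c:8](c1)[n:1][n:9][n:7]2`. On seeing these structures the forecaster thought that the ring nitrogen N3 would attack the terminal azide nitrogen N7.

The step drawn here, read from left to right, is an azide-tetrazole ring closure.

Let us walk round the drawing before we go further. On the left we have a six-membered ring with one ring nitrogen, N3. Next to it stands C8, which carries the azide chain N1, N9, N7, drawn with a formal positive charge on N9 and a formal negative charge on N7. On the side of the ring opposite N3, a carbon carries the oxygen of the trimethylsilyloxy group. On the right those formal charges are gone, and N7 is bonded to N3. The new bond is N3-N7. The product has a five-membered ring fused to the six-membered ring.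

Now we follow the forecaster's reasoning, with only these structures in hand. It pictured the lone pair on N3 as the nucleophile and the electron-poor N7 as the electrophile. The forecaster reasoned that the azide would first have to bring N7 toward N3. It reasoned that this cost would belong inside the barrier. The trimethylsilyloxy group was thought to act as a pi donor and to raise the electron density at N3, which should help the attack. That group should also slightly disfavour the azide form, but the forecaster judged that the net effect would be a small lowering of the barrier. The forecaster then guessed a figure for the free energy of activation, with the cost of turning the azide included. For the saddle point it pictured a forming bond longer than the final one. It expected charge to reorganise within the azide unit and the six-membered ring to distort only slightly. The forecaster concluded that the transition state would be central. It also guessed a value for the N3-N7 distance.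

Now we turn to the calculation. What do we have at the top of the path? The optimised structure has a single imaginary frequency of 263i cm-1. The path runs in one stage.

We take the one new bond of the drawing and write down its distances. The finished ring has N3-N7 at 1.36 Å at the product end of the path. The saddle point has N3-N7 at 1.99 Å at the transition state. The forecast of 1.90 Å for N3-N7 is 0.09 Å shorter than the calculated value and counts as a hit.

How high is the climb to that geometry? Energies are given in free energy (low modes after Grimme, 1 M) at ωB97M-V/def2-TZVP//B3LYP-D3(BJ)/def2-SVP in the gas phase, unless something else is named, and a barrier is counted from the reactant at its lowest located minimum. For the step as drawn the calculation arrives at a barrier in free energy (low modes after Grimme, 1 M) above the reactant at its lowest located minimum at ωB97M-V/def2-TZVP//B3LYP-D3(BJ)/def2-SVP in the gas phase that comes to 19.8 kcal/mol. On the height, the blind forecast of 22.0 kcal/mol for the barrier in free energy (low modes after Grimme, 1 M) above the reactant at its lowest located minimum at ωB97M-V/def2-TZVP//B3LYP-D3(BJ)/def2-SVP in the gas phase lies 2.2 kcal/mol over the calculated value.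

And how do the two sides of the arrow compare? Here we write down a reaction energy in free energy (low modes after Grimme, 1 M) between the separate, relaxed molecules of the two sides at ωB97M-V/def2-TZVP//B3LYP-D3(BJ)/def2-SVP in the gas phase that comes to -2.3 kcal/mol.

Next we want charges and bond orders, and the bond orders are of Wiberg's kind, in the IAO basis and the charges are IAO charges, at B3LYP-D3(BJ)/def2-SVP. The ring nitrogen shows a charge of -0.34 e on N3 at the reactant end of the path and a charge of -0.20 e on N3 at the transition state. The end of the azide chain shows a charge of -0.14 e on N7 at the reactant end of the path and a charge of -0.08 e on N7 at the transition state.

How far have the bonds come? On the board go N3-N7 with a bond order of 0.44, C8-N1 with a bond order of 1.17 and N9-N7 with a bond order of 2.09. For the new bond, N3-N7 has made 37% of its change in bond order. The blind forecast that the transition state would be central does not hold: this is an early transition state.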